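The reactant `CC[n:3]1[n:4][c:5](-c2ccccc2)[o:6][c:1]1=O` is a five-membered ring of two nitrogens, one oxygen and two carbons. An ethyl group sits on N3, a phenyl group on C5, and an exocyclic carbonyl oxygen on C1. N3 is bonded to N4 and C1, while O6 links C1 to C5. The step as drawn is `CC[n:3]1[n:4][c:5](-c2ccccc2)[o:6][c:1]1=O>>CC[N-:3][N+:4]#[C:5]c1ccccc1.O=[C:1]=[O:6]`. As drawn, from left to right, this step is a loss of carbon dioxide from a 1,3,4-oxadiazol-2(3H)-one to a nitrile imine. Two ring bonds break, C5-O6 and N3-C1. C1-O6 rises to a double bond in the departing fragment. On the other fragment C5-N4 is drawn as a triple bond, with a formal positive charge on N4 and a formal negative charge on N3.

The forecaster reasoned that the ring would give up delocalisation and that the charge-separated nitrile imine would be a high-energy species. The step should then be demanding and uphill in electronic energy, and its transition state should be late. The forecaster judged C5-O6 to be the weaker bond. The forecaster argued that conjugation with the phenyl group and N4 would assist C5 as that bond stretched. N3-C1 was expected to resist cleavage as an amide-type linkage until the other side of the ring had opened. C5-O6 should therefore change before N3-C1. The forecaster pictured both cleavages in one concerted event through a single transition state, with no discrete intermediate. The forecaster judged the barrier from the cost of the dipole and the delocalisation lost.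

What follows is electronic energy at B3LYP-D3(BJ)/def2-SVP in the gas phase wherever nothing else is named, with each barrier counted from the minimum at the reactant end of the path. By bond order is meant the Wiberg bond order in the IAO basis.

For the two ring bonds C5-O6 and N3-C1, at 3% of the stretch of the path in which the bonds change the electronic energy at B3LYP-D3(BJ)/def2-SVP in the gas phase is 14.7 kcal/mol above the minimum at the reactant end of the path, with C5-O6 at 1.52 Å (bond order 0.94), N3-C1 at 1.38 Å (1.10). Where does the transition state lie? The transition state comes at 54% of the stretch of the path in which the bonds change. The blind forecast that the transition state would be late holds: the two breaking bonds have made 68% of their change in bond order at the transition state, on average: by that measure (under 40% early, over 60% late) it is late; where it lies on the way, in per cent of the stretch, is another measure. The climb to that saddle point comes out as a barrier of 60.1 kcal/mol in electronic energy above the minimum at the reactant end of the path at ωB97M-V/def2-TZVP//B3LYP-D3(BJ)/def2-SVP in the gas phase, beside a barrier of 54.4 kcal/mol in electronic energy above the minimum at the reactant end of the path at B3LYP-D3(BJ)/def2-SVP in the gas phase. The blind forecast of 40.0 kcal/mol for the barrier in electronic energy above the minimum at the reactant end of the path at B3LYP-D3(BJ)/def2-SVP in the gas phase lies 14.4 kcal/mol under the calculated value.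

Do the two ring bonds change together or one after the other? The blind forecast that C5-O6 would change before N3-C1 along the path holds: along the path N3-C1 lags behind C5-O6. In the calculation, C5-O6 is half changed at 27% of the stretch of the path in which the bonds change, and N3-C1 is half changed at 58% of that stretch. For the profile as a whole, the blind forecast that the path would run in one stage holds: the path runs in one stage.

Beyond the saddle point, C5-O6 and N3-C1 remain the bonds to watch: at 76% of the stretch of the path in which the bonds change the electronic energy at B3LYP-D3(BJ)/def2-SVP in the gas phase is 52.4 kcal/mol above the minimum at the reactant end of the path, with C5-O6 at 2.77 Å (bond order 0.03), N3-C1 at 1.91 Å (0.36). The point at 76% of that stretch is not the path's end: its energy stands 9.6 kcal/mol above the minimum at the product end of the path. The calculation gives a reaction energy of 42.8 kcal/mol in electronic energy between the minima at the two ends of the path at B3LYP-D3(BJ)/def2-SVP in the gas phase.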